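What has to change in `O=[N+]([O-])c1ccc([C:5]2=[CH:9][CH:7]=[CH:3]C[CH2:6]2)cc1` to reach `O=[N+]([O-])c1ccc([C:5]2=[CH:6]C[CH2:3][CH:7]=[CH:9]2)cc1`? H6-C6 breaks and H6-C3 forms. That is the whole traffic of atoms: one hydrogen leaves one ring carbon and arrives at another, while the nitrophenyl group stays on C5 throughout. The drawn double bonds have to move as well. C6-C5 rises to a double bond, and so does C9-C7. C5-C9 drops to a single bond, and C7-C3 does likewise. The carbocycle that carries H6 is a six-membered ring on both sides, and each side holds two conjugated double bonds in it.

A sceptic now asks what a barrier for this hydrogen shift means before any value is accepted. From which structure is it counted, in which kind of energy, and with which method were the structures found? Here is the convention: the level is B3LYP-D3(BJ)/def2-SVP in the gas phase and the energies are given in electronic energy, unless something else is named; a barrier is counted from the reactant at its lowest located minimum.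

How high is the saddle point where the structures were optimised? The search yields a 44.7 kcal/mol barrier in electronic energy above the reactant at its lowest located minimum at B3LYP-D3(BJ)/def2-SVP in the gas phase. And what separates the two isomers? The relaxed minima show a reaction energy of 1.7 kcal/mol in electronic energy between the separate, relaxed molecules of the two sides at B3LYP-D3(BJ)/def2-SVP in the gas phase.

One value is one level's word. What does a change of basis set alone do to it? A single-point evaluation returns a 45.2 kcal/mol barrier in electronic energy above the reactant at its lowest located minimum at B3LYP-D3(BJ)/def2-TZVP//B3LYP-D3(BJ)/def2-SVP in the gas phase. As for the shift, set against B3LYP-D3(BJ)/def2-SVP, B3LYP-D3(BJ)/def2-TZVP//B3LYP-D3(BJ)/def2-SVP moves the barrier, counted from the reactant at its lowest located minimum, by 0.5 kcal/mol, which counts as about the same, both in electronic energy in the gas phase.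

What if the basis set is kept and the other hybrid is taken? Then the hydrogen shift carries a 42.7 kcal/mol barrier in electronic energy above the reactant at its lowest located minimum at PBE0-D3(BJ)/def2-SVP//B3LYP-D3(BJ)/def2-SVP in the gas phase. In this case, set against B3LYP-D3(BJ)/def2-SVP, PBE0-D3(BJ)/def2-SVP//B3LYP-D3(BJ)/def2-SVP lowers the barrier, counted from the reactant at its lowest located minimum, by 1.9 kcal/mol, both in electronic energy in the gas phase.

One level is still unasked. It assigns the step a 45.1 kcal/mol barrier in electronic energy above the reactant at its lowest located minimum at ωB97M-V/def2-TZVP//B3LYP-D3(BJ)/def2-SVP in the gas phase. For the two isomers it comes with a reaction energy of 0.7 kcal/mol in electronic energy between the separate, relaxed molecules of the two sides at ωB97M-V/def2-TZVP//B3LYP-D3(BJ)/def2-SVP in the gas phase. On the barrier, set against B3LYP-D3(BJ)/def2-SVP, ωB97M-V/def2-TZVP//B3LYP-D3(BJ)/def2-SVP moves the barrier, counted from the reactant at its lowest located minimum, by 0.5 kcal/mol, which counts as about the same, both in electronic energy in the gas phase.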